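What the forecaster could see was the drawn step, `C[S:2]CC1CC1.C/C=C/[CH2:7][Cl:8]>>C/C=C/[CH2:7][S@+:2](C)CC1CC1.[Cl-:8]`, with the bonds that change, the level, the medium and the question put. What it could not see was any number of the calculation. The step drawn here, read from left to right, is a bimolecular alkylation of a sulfide by an alkyl halide to a sulfonium salt. Partner A is `C[S:2]CC1CC1`, which bears S2, and partner B is `C/C=C/[CH2:7][Cl:8]`, which bears C7 and Cl8.

The drawing itself settles a few things. S2 carries a methyl group and a cyclopropylmethyl group, and a three-membered carbon ring stands one methylene away from it. C7 is a methylene carbon joined to Cl8 and to one end of the carbon-carbon double bond. S2-C7 forms and C7-Cl8 breaks in the same step. The two neutral molecules on the left become a sulfonium cation and a chloride anion on the right.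

From these structures the forecaster reasoned toward a barrier. It pictured S2 attacking C7 from the side opposite Cl8. The forecaster judged both groups on sulfur to be small and expected the soft, polarizable sulfur to suit this carbon. The cyclopropane ring was thought to have only a slight electronic effect. The forecaster expected the neighbouring double bond to spread the partial positive charge developing at C7, and it judged chloride a good leaving group. A step that creates ions should also gain from the polar medium. The forecaster inferred the height of the barrier above the complex of the two partners from these points.

The forecaster then turned to the lengths. It assumed that each bond should be stretched by a like fraction at the transition state. The forecaster expected S2-C7 to be the longer of the two, with the larger sulfur atom at its end. The forecaster concluded that the transition state would be central, with the allylic help and the medium balancing the intrinsic lateness of substitutions that form ions.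

The calculated geometry comes next. The path finishes with an S2-C7 distance of 1.86 Å at the product end of the path, and the optimised structure has an S2-C7 distance of 2.74 Å at the transition state. The forecast of 2.45 Å for S2-C7 is 0.29 Å shorter than the calculated value. At the bond to chlorine the path sets out from a C7-Cl8 distance of 1.86 Å at the reactant end of the path, and the optimised structure has a C7-Cl8 distance of 2.50 Å at the transition state. The forecast of 2.35 Å for C7-Cl8 is 0.15 Å shorter than the calculated value and counts as a hit. The three reacting atoms span an angle S2-C7-Cl8 of 160° at the transition state.

Distances alone leave open how much of each bond remains, and a second measure is needed. By bond order is meant the Wiberg bond order in the IAO basis, by charge the IAO charge, at B3LYP-D3(BJ)/ma-def2-SVP (with p functions on hydrogen). How far have the two bonds come? The calculation assigns S2-C7 with a bond order of 0.23 at the transition state and C7-Cl8 with a bond order of 0.34. S2-C7 has covered 25% of the way to its product bond order, and C7-Cl8 has covered 63% of the way to its product bond order. On average the two forming and breaking bonds stand at 44% of their change in bond order. The blind forecast that the transition state would be central holds: the transition state is central. At the transition state, S2-C7 is less advanced than C7-Cl8. The path runs in one stage.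

Where does the charge go along this path? S2 goes from a charge of 0.01 e on S2 at the reactant end of the path to a charge of 0.19 e on S2 at the transition state. Cl8 goes from a charge of -0.20 e on Cl8 at the reactant end of the path to a charge of -0.71 e on Cl8 at the transition state. Partner A has given up 0.22 e of charge at the transition state, and partner B has taken up 0.22 e of charge at the transition state.

The frontier orbitals of the separate molecules give a further view of the two partners. Partner A has the HOMO of partner A at -6.2 eV at B3LYP-D3(BJ)/ma-def2-SVP (with p functions on hydrogen), and partner B has the LUMO of partner B at -0.8 eV at B3LYP-D3(BJ)/ma-def2-SVP (with p functions on hydrogen). The gap from the HOMO of partner B to the LUMO of partner A at B3LYP-D3(BJ)/ma-def2-SVP (with p functions on hydrogen), 7.5 eV, is larger than the gap from the HOMO of partner A to the LUMO of partner B at B3LYP-D3(BJ)/ma-def2-SVP (with p functions on hydrogen), 5.4 eV.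

The energies remain to be taken up. What follows is electronic energy at ωB97M-V/def2-TZVP on geometries from B3LYP-D3(BJ)/ma-def2-SVP (with p functions on hydrogen) in a conductor-like polarizable continuum model of acetonitrile wherever nothing else is named, with each barrier counted from the complex of the two partners; the geometries were optimised in that medium too. The cost of bringing each partner into its transition-state shape is the natural place to begin. The electronic distortion energy of partner B at B3LYP-D3(BJ)/ma-def2-SVP (with p functions on hydrogen) in a conductor-like polarizable continuum model of acetonitrile, 13.4 kcal/mol, is larger than that of partner A, 0.2 kcal/mol. The 0.2 kcal/mol of electronic energy to distort partner A, the 13.4 kcal/mol of electronic energy to distort partner B and the electronic interaction energy of -9.3 kcal/mol between them add up to the barrier of 4.3 kcal/mol in electronic energy above the separated molecules at B3LYP-D3(BJ)/ma-def2-SVP (with p functions on hydrogen) in a conductor-like polarizable continuum model of acetonitrile. Over the whole step, the calculation assigns a reaction energy of -2.6 kcal/mol in electronic energy between the minima at the two ends of the path at ωB97M-V/def2-TZVP//B3LYP-D3(BJ)/ma-def2-SVP (with p functions on hydrogen) in a conductor-like polarizable continuum model of acetonitrile. How high is the climb from the complex? The calculation finds a barrier of 19.6 kcal/mol in electronic energy above the complex of the two partners at ωB97M-V/def2-TZVP//B3LYP-D3(BJ)/ma-def2-SVP (with p functions on hydrogen) in a conductor-like polarizable continuum model of acetonitrile. The blind forecast of 20.0 kcal/mol for the barrier in electronic energy above the complex of the two partners at ωB97M-V/def2-TZVP//B3LYP-D3(BJ)/ma-def2-SVP (with p functions on hydrogen) in a conductor-like polarizable continuum model of acetonitrile lies 0.4 kcal/mol over the calculated value and counts as a hit.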